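Two rings meet at the bond we care about, a phenyl ring carrying a pair of chlorines and a pyrazole, and the next pyrazole carbon holds an arm that ends in a triazole with a hydroxymethyl group: `[Cl:1][c:5]1cc(Cl)c[cH:2][c:4]1-[c:8]1[n:10]n([cH:12][c:6]1[CH2:11][n:3]1nnc(c1)CO)-c1ccccc1`. Around C8-C4, C5 bears a chlorine, C2 bears a hydrogen, C6 bears a methylene carbon and N10 is bare. The motion is a turn around the bond that joins two aromatic rings, through the flat form. The rest of the molecule sits further out: a plain phenyl ring hangs on the pyrazole nitrogen beside N10, C12 carries only its hydrogen, and the triazole joins the arm through N3, with C11 as the link to C6. The origin of both geometries and energies is a neural network potential, OrbMol v2. The drawing leaves several things open. Which edge meets which as the rings line up? How far do the rings sit from that line at each end of the motion? Does the C8-C4 bond itself change, or the angle at C4? Which contacts tighten on each edge? Does the arm stay put while the rings turn? What does the passage cost, and do the two ends lie level?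

In the flat form C6 lines up with C2, and N10 with C5. In the starting form the twist of one ring against the other is about 55°, at the top of the barrier 3°, in the final form about 60°. The torsion C6-C8-C4-C5 is -177° at the top of the barrier. C8-C4 is 1.48 Å at all three points, and the angle C8-C4-C2 goes from 119° through 119° at the top of the barrier to 120°. Where C6 passes C2, H11···H2 closes to 2.02 Å at the top of the barrier. On the edge where N10 faces C5, the closest contact at the top of the barrier is N10···Cl1 at 2.88 Å. A turn about C11-C6 comes with the motion, and the torsion N3-C11-C6-C12 measures 3° at the top of the barrier.

The potential imitates ωB97M-V in def2-TZVPD. Now for the energies along this one path. Barriers count from the first minimum, as gas-phase electronic energy. The passage climbs over a 7.2 kcal/mol barrier. One starting conformer lies behind the barrier. The end minus the start comes to 0.1 kcal/mol, and the two count as level. The passage with C6 facing C5 was not computed.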